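`[cH:11]1ccc[c:2]([c:4]1-[c:3]1[c:5]2[cH:9]c(ccc2[nH][cH:7]1)OC)[C:10]([CH3:8])=O`

The part that moves is the bond C4-C3 in this molecule: `[cH:11]1ccc[c:2]([c:4]1-[c:3]1[c:5]2[cH:9]c(ccc2[nH][cH:7]1)OC)[C:10]([CH3:8])=O`. It ties a benzene ring at C4 to the five-membered ring of an indole at C3, and the benzene ring carries an acetyl group at C2. What happens here is a rotation around the bond between two aromatic rings, through the flat form. What stands around the axis? Next to the axis, C5 belongs to a fused ring, C7 bears a hydrogen, C2 bears an acyl carbon and C11 bears a hydrogen. Which atoms meet in the passage you are about to follow? In the flat form C2 lines up with C7, and C11 with C5. OrbMol v2 (a neural network potential) supplied both energies and geometries. Before you read its result, hear the forecast made from the structure alone.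

The forecaster, seeing only the drawing, first weighed the different crowding on each side of the bond: the acetyl group and H11 on the benzene ring, H7 and the bay hydrogen H9 on the indole. The forecaster judged this flat passage the easier route, because the five-membered ring splays C7 and H7 away from the acetyl group, while the alternative would drive that group into H9. The contact of H11 with H9 looked like the hydrogen clash in a flat biphenyl, a cost partly offset by conjugation. The acetyl side would add more, yet the group could turn its plane almost perpendicular to the benzene ring while C10 bent away and the angles between the rings opened, and its oxygen might even find a weak attraction to the slightly acidic H7. The forecaster therefore placed the barrier near that of a singly ortho-methylated biaryl, or a little under it. For the starting form, the reasoning ran that the single ortho substituent and H9 would twist the rings substantially, while conjugation and the open five-membered ring would hold them short of a right angle.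

Now for the calculation. How far does the axis travel? The twist about C4-C3 moves from about 50° in the starting form to 6° at the top of the barrier and to about 50° in the final form. On the twist at the start the forecaster offered 55°, which is about 5° too wide. The torsion C2-C4-C3-C5 is -173° at the top of the barrier. What do the passing atoms meet at the top? Where C2 passes C7, the nearest approach is C10···H7 at 2.30 Å. Where C11 passes C5, the nearest approach is H11···H9 at 1.79 Å. Does the acetyl group stay put? The group joined through C2-C10 turns as well. The angle C11-C4-C3 passes from 120° through 120° at the top of the barrier to 119°.

Turn next to the energies, and first to their footing. The potential mimics ωB97M-V with def2-TZVPD. Keep that source in mind as you read the heights. Values are gas-phase electronic energy, counted from the first minimum, except where stated. What does the passage cost? The path takes a climb of 8.0 kcal/mol in electronic energy to the saddle point, alongside a barrier of 8.9 kcal/mol in free energy at 298 K, low modes after Grimme. A single starting conformer stands behind the barrier. The guess for the barrier in electronic energy, 7.0 kcal/mol, turned out 1.0 kcal/mol too low. Where does the path end? Counted from the start, the final form is 3.4 kcal/mol higher in electronic energy. In free energy at 298 K the end lies at 3.1 kcal/mol against the start. You then face a barrier of 4.6 kcal/mol in electronic energy for the way back. Only this passage was computed, not the one that brings C2 past C5.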